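The question is how high the barrier of the step `COC(=O)[N-:5]/[N+:6](C)=[N:9]/C.CO[C:4]#[C:3]C>>COC(=O)[N:5]1[N:6](C)[N:9](C)[C:4](OC)=[C:3]1C` is, and how far it differs from one calculation to the next.

The ring of atoms in which the bonds change at the saddle point holds five atoms: N5, N6, N9, C4 and C3. Three of them come from the nitrogen chain `C/[N:9]=[N+:6](\C)[N-:5]C(=O)OC` and two from the alkyne `C[C:3]#[C:4]OC`. In the chain, N5 bears the ester group and a formal negative charge, N6 bears a methyl group and a formal positive charge, and N9 bears a methyl group. As drawn, N6 is joined to N5 by a single bond and to N9 by a double bond, so N5 and N9 are the ends of the chain and N6 stands between them. In the alkyne, a triple bond joins C4 and C3; C4 carries the methoxy group through its oxygen, and C3 carries a methyl group.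

The two ends of the chain meet the two ends of the triple bond. N9 attaches to C4, the carbon with the methoxy group, and N5 attaches to C3, the carbon with the methyl group. N9-C4 forms and N5-C3 forms, and these two new bonds close the ring. N9-N6 drops to a single bond, and C4-C3 drops to a double bond. N6-N5 is drawn as a single bond on both sides.

The product `COC(=O)[N:5]1[C:3](C)=[C:4](OC)[N:9](C)[N:6]1C` has a five-membered ring of three nitrogens and two carbons. Each nitrogen in it is neutral as drawn, with three single bonds, so the formal charges on N5 and N6 are gone. Every group stays on its atom, and the product holds all the atoms of both partners. What remains is the height of the barrier on the way to this ring.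

Energies are electronic, at B3LYP-D3(BJ)/def2-SVP; the barrier is counted from the complex of the two partners; each number in a solvent rests on single points at the gas-phase geometries and is set against the gas phase; 0.5 kcal/mol or less counts as about the same. The calculation finds a barrier of 17.6 kcal/mol in the gas phase. In the conductor-like model acetonitrile raises the barrier by 1.3 kcal/mol and toluene raises it by 0.7 kcal/mol. In SMD acetonitrile raises the barrier by 1.5 kcal/mol and toluene raises it by 0.4 kcal/mol: the second counts as about the same as in the gas phase. Which of the two continuum models is used, the conductor-like one or SMD, moves the barrier by no more than 0.5 kcal/mol for either solvent. The charges are IAO charges. The labelled atoms are N5 and N9 at the ends of the chain, N6 between them, and C4 and C3 of the triple bond: at them N9-C4 forms, N5-C3 forms, N9-N6 drops to a single bond and C4-C3 drops to a double bond. The labelled atoms bear 0.28 e less charge, whatever its sign, at the transition state than at the reactant end of the path. Of every 100 steps computed alike whose labelled atoms bear over 0.10 e less charge, signs aside, at the transition state, acetonitrile in the conductor-like model lowers the barrier in 31, leaves it about the same in 35 and raises it in 34: this step is one of the 34 with the higher barrier; in SMD acetonitrile raises this step's barrier.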